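Start with what is drawn: `CC(=O)c1cccc([C:7]#[N+:2][S-:1])c1.C[CH:3]=[CH2:8]>>CC(=O)c1cccc([C:7]2=[N:2][S:1][CH2:8][C@H:3]2C)c1`. An aryl ring sits on C7, and that ring also carries an acetyl group. C7 is joined to N2, which bears the formal positive charge, and N2 is joined to S1, which bears the formal negative charge. On the other partner, C3 carries a methyl group and one hydrogen, while C8 is a bare methylene end. C7-C3 and S1-C8 are the new bonds. C3-C8 drops to a single bond, and C7-N2 goes from drawn triple to drawn double. The drawn product holds a five-membered ring.

The step drawn here, read from left to right, is a 1,3-dipolar cycloaddition of a nitrile sulfide to an alkene.

The forecaster reasoned that this dipole was high in energy because its nitrogen-sulfur bond was weak and its charge separation poorly stabilized. An alkene carrying only a methyl group should then meet a low barrier on the electronic surface. The forecaster expected a strongly negative reaction energy because two pi bonds would be traded for two strong sigma bonds and the dipole would lose its charge separation.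

Before any energy, the ground rules: unless something else is named, an energy here is an electronic energy at ωB97M-V/def2-TZVP on geometries from B3LYP-D3(BJ)/def2-SVP in the gas phase, and a barrier is counted from the separated molecules. The calculation gives a 10.2 kcal/mol barrier in electronic energy above the separated molecules at ωB97M-V/def2-TZVP//B3LYP-D3(BJ)/def2-SVP in the gas phase. The blind forecast of 10.0 kcal/mol for the barrier in electronic energy above the separated molecules at ωB97M-V/def2-TZVP//B3LYP-D3(BJ)/def2-SVP in the gas phase came out 0.2 kcal/mol too low, which counts as a hit.

The next numbers all belong to that same saddle point, with different things counted. Zero-point motion brings an 11.3 kcal/mol barrier in electronic energy with zero-point energy above the separated molecules at ωB97M-V/def2-TZVP//B3LYP-D3(BJ)/def2-SVP in the gas phase. The enthalpy count comes to a 10.8 kcal/mol barrier in enthalpy above the separated molecules at ωB97M-V/def2-TZVP//B3LYP-D3(BJ)/def2-SVP in the gas phase.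

The next kind of barrier is the one that goes into a rate: what it costs to reach the saddle point with heat and motion reckoned in. The plain harmonic treatment yields a 23.7 kcal/mol barrier in free energy (harmonic, 1 atm) above the separated molecules at ωB97M-V/def2-TZVP//B3LYP-D3(BJ)/def2-SVP in the gas phase. Treating the low modes after Grimme yields a 24.2 kcal/mol barrier in free energy (low modes after Grimme, 1 atm) above the separated molecules at ωB97M-V/def2-TZVP//B3LYP-D3(BJ)/def2-SVP in the gas phase. With the standard state changed, the harmonic treatment has a 21.8 kcal/mol barrier in free energy (harmonic, 1 M) above the separated molecules at ωB97M-V/def2-TZVP//B3LYP-D3(BJ)/def2-SVP in the gas phase. The Grimme treatment on that standard state has a 22.3 kcal/mol barrier in free energy (low modes after Grimme, 1 M) above the separated molecules at ωB97M-V/def2-TZVP//B3LYP-D3(BJ)/def2-SVP in the gas phase.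

Now the starting point of the count. The two partners can also be taken as the complex they form, the minimum at the reactant end of the path. Counted that way, the saddle point shows a 15.7 kcal/mol barrier in electronic energy above the complex of the two partners at ωB97M-V/def2-TZVP//B3LYP-D3(BJ)/def2-SVP in the gas phase. The Grimme treatment on that footing shows a 17.4 kcal/mol barrier in free energy (low modes after Grimme, 1 atm) above the complex of the two partners at ωB97M-V/def2-TZVP//B3LYP-D3(BJ)/def2-SVP in the gas phase. Counted from the complex of the two partners the barrier in electronic energy at B3LYP-D3(BJ)/def2-SVP in the gas phase is 7.2 kcal/mol higher than counted from the separated molecules. One caution: in a basis of this size each partner borrows the other's basis functions once the two are close, which lowers the complex and the transition state by a few kcal/mol against the separated molecules (basis-set superposition).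

That leaves where the step leads. The path shows a reaction energy of -47.5 kcal/mol in electronic energy between the minima at the two ends of the path at ωB97M-V/def2-TZVP//B3LYP-D3(BJ)/def2-SVP in the gas phase. The path also shows a reaction energy of -37.8 kcal/mol in electronic energy between the minima at the two ends of the path at B3LYP-D3(BJ)/def2-SVP in the gas phase. The step shows a reaction energy of -53.3 kcal/mol in electronic energy between the separate, relaxed molecules of the two sides at ωB97M-V/def2-TZVP//B3LYP-D3(BJ)/def2-SVP in the gas phase. The blind forecast of -48.0 kcal/mol for the reaction energy in electronic energy between the separate, relaxed molecules of the two sides at ωB97M-V/def2-TZVP//B3LYP-D3(BJ)/def2-SVP in the gas phase came out 5.3 kcal/mol too high.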